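Start with what hangs on the reacting carbons in `N=[C:6]=[CH2:3].C=[C:1](C)[C:4](=O)O>>[H]/N=[C:6](/[CH2:3][C:4](=O)O)[C:1](=C)C`. A class means here the same pattern of bonds that form, break or change their order, between the same elements; its members are steps of two public data sets, computed anew. The left-hand molecule is the parent ketenimine. Its methylene end, C3, carries two hydrogens and is double-bonded to C6; C6 has no hydrogen and no group of its own, and its other double bond runs to a nitrogen that carries one hydrogen. The right-hand molecule is methacrylic acid. Its alkene carbon C1 carries a methyl group, a terminal methylene joined by the double bond, and the carboxyl carbon C4. C4 carries the carbonyl oxygen and the hydroxyl group, and C1 is its one carbon neighbour. The acid brings a carbon-carbon single bond with a carboxyl group at one end and a substituted alkene carbon at the other. The ketenimine brings a carbon-carbon double bond with a methylene at one end and an unsubstituted central carbon at the other. C4-C1 breaks, and the carboxyl group leaves the alkene carbon. C3-C4 forms, joining that group to the methylene end of the ketenimine. C6-C1 forms, joining the central ketenimine carbon to the alkene carbon. C3-C6 drops to a single bond. No hydrogen changes its atom in this step. At the saddle point the reacting atoms C1, C4, C3 and C6 form a ring of four atoms. The product carries a methylene, C3, between the carboxyl carbon and the imine carbon C6; C6 holds its double bond to the nitrogen, with that nitrogen's hydrogen in place, and C1, still bearing its methyl group and terminal methylene, is now its neighbour. Counted from the separated molecules: electronic energies, gas phase, geometries from B3LYP-D3(BJ)/def2-SVP throughout. At M06-2X/def2-TZVP this step's barrier is 66.2 kcal/mol, at ωB97M-V/def2-TZVP 65.3 kcal/mol: a move by -0.9 kcal/mol. In its class, 189 steps computed alike, the same change comes to +0.1 kcal/mol in the median and to between -1.0 kcal/mol and +1.5 kcal/mol in eight of ten: this step lies inside that span. Between M06-2X/def2-TZVP and ωB97M-V/def2-TZVP the class's median move is small, +0.1 kcal/mol: on a next step of this class computed alike it is the allowance that counts: 1.4 kcal/mol around the barrier at M06-2X/def2-TZVP with the median added, as in eight of ten or more of these steps. For this step the sum is 66.3 kcal/mol and the barrier at ωB97M-V/def2-TZVP 65.3 kcal/mol: 1.0 kcal/mol apart, within the allowance; taken as it is, the barrier at M06-2X/def2-TZVP misses that at ωB97M-V/def2-TZVP by 0.9 kcal/mol; this step is itself among the 189 steps counted.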